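`C1CN(CCC1)c1c([c:1]([NH:7][C:3](=[O:6])[C:5](=O)[O:2]CC)ccc1)C#N`

Both sides of this step hold the ethyl ester on C5, the carbonyl C3-O6, and the benzene ring on N7, with its nitrile beside C1 and its piperidine ring one carbon further round. You asked what it costs to swing the amide about its axis, and here is the molecule, with its atoms labelled: `C1CN(CCC1)c1c([c:1]([NH:7][C:3](=[O:6])[C:5](=O)[O:2]CC)ccc1)C#N`. No bond forms or breaks: this is a rotation around the carbon-nitrogen bond in an N-aryl amide. Read the moving part off the drawing: C3-N7 carries the turn, with the carbonyl at one end and H7 and C1 on the nitrogen at the other. At the outset C1 stands on the side of O6, and at the finish H7 does. A neural network potential named OrbMol v2 yielded the coordinates and energies.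

The forecaster, given only the drawing and the motion, reasoned that turning about C3-N7 broke the donation of the nitrogen lone pair into the carbonyl C3-O6. It read the start as the usual arrangement, with H7 reaching toward an oxygen of the ester in a small ring contact and the two adjacent carbonyls sitting anti to each other. The ester on C3 made that carbon more electron hungry and strengthened the partial double bond, while the aryl ring, sharpened by its ortho nitrile and only slightly tempered by the piperidine, competed for the same lone pair. It judged that these pulls roughly cancelled, leaving a barrier a little below that of a simple alkyl amide, with the lost hydrogen contact adding a small amount at the saddle. For the end state it pictured the aryl ring pressed against the ester and forced out of plane, with the contact gone, the dipoles less well aligned and some crowding from the nitrile side, and it placed that isomer clearly uphill. At the saddle it had the nitrogen pyramidalising and the partial double bond lost, which stretched C3-N7.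

Counting starts at the starting minimum, in gas-phase electronic energy. Your answer is a climb of 16.9 kcal/mol to the saddle point. The path started from a single starting conformer. The second minimum sits 4.9 kcal/mol above the first, which leaves 12.0 kcal/mol for the reverse step. Now watch the axis itself. At the outset C3-N7 is 1.36 Å, at the top 1.43 Å, at the finish 1.37 Å. The angle sum at N7 reads about 340° at the top, against 360° at the outset and 359° at the finish. The bonds flanking the axis are worth a look too. C3-O6 is 1.20 Å at the outset, 1.19 Å at the top and 1.21 Å at the finish, and C3-C5 is 1.55 Å at the outset, 1.55 Å at the top and 1.53 Å at the finish. Two torsions tell the same turn from either substituent. The torsion angle O6-C3-N7-H7 goes from about 180° through 116° at the top to about 10°. The torsion angle O6-C3-N7-C1 goes from about 0° at the outset to -113° at the top and to about 180° at the finish. At the top both groups on N7 lean away from O6, one on each face of the carbonyl plane. The contact that the forecast leaned on can be followed as well. At the outset H7···O2 is 2.1 Å, at the top 2.6 Å, at the finish 3.8 Å. Only one of the two ways over the top was computed. The group joined through C5-C3 turns as well, and the group joined through N7-C1 turns as well. The potential approximates ωB97M-V in def2-TZVPD. Now set the forecast beside these numbers. The guess of 17.0 kcal/mol for the barrier proved 0.1 kcal/mol too high. On the end minus the start the forecaster named 6.0 kcal/mol, which is 1.1 kcal/mol too high. The guess of 1.43 Å for the axis at the saddle point met the computed value.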